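Which bonds have to be made and broken in `C=[CH2:7].C=C[NH:2][CH:4]=O>>C=[CH:7][CH:4]=O.C=C[NH2:2]`, and what do two kinds of calculation say of its barrier?

In this step, as in every member of its class, a carbon-carbon bond forms, a hydrogen-nitrogen bond forms, a carbon-hydrogen bond breaks and a carbon-nitrogen bond breaks; the members are steps that start from two molecules, all from a public data set and recomputed here. The class takes in which changing bonds share an atom and leaves out all else in a structure; in size the members go up to 10 non-hydrogen atoms.

Here C4-C7 and N2-H7 are the two bonds to make, H7-C7 and N2-C4 the two to break. Take the molecules one at a time. One of them, `C=[CH2:7]`, is ethene: its carbon C7 carries H7, another hydrogen and a double bond to the other methylene carbon. The other, `C=C[NH:2][CH:4]=O`, is a formamide with a vinyl group on its nitrogen. Its N2 carries that vinyl group, one hydrogen and the formyl carbon C4. C4 carries one hydrogen and a double bond to oxygen. Both molecules are neutral as drawn, and no atom carries a formal charge. At the saddle point C7, H7, N2 and C4 form a ring of four atoms. The products are propenal, `C=[CH:7][CH:4]=O`, with the formyl group now on C7, and vinylamine, `C=C[NH2:2]`, with the former H7 on N2 beside the hydrogen that N2 already carried.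

Electronic energies in the gas phase, barriers from the separated molecules; both levels on geometries from B3LYP-D3(BJ)/def2-SVP. At B3LYP/def2-SVP this step's barrier is 78.0 kcal/mol, at B3LYP-D3(BJ)/def2-SVP 73.3 kcal/mol: a move by -4.7 kcal/mol. The 130 steps of its class computed alike show -6.1 kcal/mol in the median for that change, eight of ten between -7.7 kcal/mol and -4.8 kcal/mol: this step lies over the upper end of that span. For a next step of this class computed alike: add the class's median to the barrier at B3LYP/def2-SVP and allow for 1.6 kcal/mol: in eight of ten or more of these steps the sum lay that near the barrier at B3LYP-D3(BJ)/def2-SVP. If nothing is added, this step's barrier at B3LYP/def2-SVP is 4.7 kcal/mol off the one at B3LYP-D3(BJ)/def2-SVP; with the median added the sum reads 71.9 kcal/mol and misses by 1.4 kcal/mol: within the allowance; that allowance is the span's longer side from the median: a step can lie beyond the end nearer the median and within the allowance. The 130 steps counted include this step.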